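`O=[N+]([O-])[C:1]1=[CH:2][C@@H:6]2O[C@H:3]1[CH:7]=[CH:4]2`

The nitro group sits on C1, and C1 is double-bonded to C2. C1 is also joined to the bridgehead C3, and C2 to the other bridgehead, C6. One oxygen links C3 and C6. Across from the nitro-bearing alkene lies another double bond, between C7 and C4, and each of those two carbons carries one hydrogen. C7 hangs on C3 and C4 hangs on C6. The nitro group stands on neither of the two bonds that tie this unsubstituted pair to the bridgeheads.

The step as drawn is `O=[N+]([O-])[C:1]1=[CH:2][C@@H:6]2O[C@H:3]1[CH:7]=[CH:4]2>>O=[N+]([O-])[c:1]1[cH:2][cH:6]o[cH:3]1.[CH:4]#[CH:7]`. The step drawn here, read from left to right, is a retro-Diels-Alder loss of an alkyne from a 7-oxanorbornadiene to a furan. Reading across the arrow, C6-C4 and C3-C7 break. C4 and C7 leave as the alkyne, and the furan that remains keeps the nitro group on C1.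

From the drawing alone, one would expect both bonds to go in a single, roughly even event. The forecaster reasoned that a six-electron saddle point leading to an aromatic ring should lie below those of rigid all-carbon analogues. It argued that additions to furan would be easily reversed. It reasoned that losing an alkyne rather than an alkene should leave the step uphill in electronic energy.

So how high is the climb, and where does the step end? What follows is electronic energy at ωB97M-V/def2-TZVP on geometries from B3LYP-D3(BJ)/def2-SVP in the gas phase wherever nothing else is named, with each barrier counted from the reactant at its lowest located minimum.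

For this step the calculation gives a barrier in electronic energy above the reactant at its lowest located minimum at ωB97M-V/def2-TZVP//B3LYP-D3(BJ)/def2-SVP in the gas phase that comes to 40.8 kcal/mol. The blind forecast of 32.0 kcal/mol for the barrier in electronic energy above the reactant at its lowest located minimum at ωB97M-V/def2-TZVP//B3LYP-D3(BJ)/def2-SVP in the gas phase was 8.8 kcal/mol too low.

From where else can the count begin? The path has its own end point on the reactant side, and from there the calculation has a barrier in electronic energy above the minimum at the reactant end of the path at ωB97M-V/def2-TZVP//B3LYP-D3(BJ)/def2-SVP in the gas phase that comes to 40.8 kcal/mol.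

How much does the number depend on the method chosen? Keeping the structures of the saddle point and of the minima on both sides as B3LYP-D3(BJ)/def2-SVP gave them, the barrier in electronic energy above the reactant at its lowest located minimum in the gas phase is 35.5 kcal/mol at B3LYP-D3(BJ)/def2-SVP, 37.5 kcal/mol at B3LYP-D3(BJ)/6-31G(d), 37.4 kcal/mol at M06-2X/6-311+G(d,p), 41.5 kcal/mol at ωB97X-D/6-311+G(d,p) and 40.8 kcal/mol at ωB97M-V/def2-TZVP. Taking the methods one at a time, in electronic energy in the gas phase, the change from B3LYP-D3(BJ)/def2-SVP to B3LYP-D3(BJ)/6-31G(d)//B3LYP-D3(BJ)/def2-SVP raises the barrier, counted from the reactant at its lowest located minimum, by 1.9 kcal/mol. Going on to the next method, in electronic energy in the gas phase, the change from B3LYP-D3(BJ)/def2-SVP to M06-2X/6-311+G(d,p)//B3LYP-D3(BJ)/def2-SVP raises the barrier, counted from the reactant at its lowest located minimum, by 1.8 kcal/mol. For the last of these comparisons, in electronic energy in the gas phase, the change from B3LYP-D3(BJ)/def2-SVP to ωB97X-D/6-311+G(d,p)//B3LYP-D3(BJ)/def2-SVP raises the barrier, counted from the reactant at its lowest located minimum, by 6.0 kcal/mol.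

That leaves the question of what the step costs overall. The path ends with a 12.4 kcal/mol reaction energy in electronic energy between the minima at the two ends of the path at ωB97M-V/def2-TZVP//B3LYP-D3(BJ)/def2-SVP in the gas phase. The same path shows an 8.9 kcal/mol reaction energy in electronic energy between the minima at the two ends of the path at B3LYP-D3(BJ)/def2-SVP in the gas phase. The furan and the alkyne show a 15.6 kcal/mol reaction energy in electronic energy between the separate, relaxed molecules of the two sides at ωB97M-V/def2-TZVP//B3LYP-D3(BJ)/def2-SVP in the gas phase. The blind forecast of 4.0 kcal/mol for the reaction energy in electronic energy between the separate, relaxed molecules of the two sides at ωB97M-V/def2-TZVP//B3LYP-D3(BJ)/def2-SVP in the gas phase was 11.6 kcal/mol too low.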